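Bonds in `C/[N:5]=[CH:9]/[N-:2][N+:7]#[C:8]c1cccc([N+](=O)[O-])c1>>C[n:5]1[cH:9][n:2][n:7][c:8]1-c1cccc([N+](=O)[O-])c1`: C8-N5 is the bond to make, and nothing has to break. C9-N5 drops to a single bond, C8-N7 drops to a double bond and N2-C9 gains double-bond character. C8-N7 is drawn as a triple bond on the left, with the positive charge on N7 and the negative charge on N2; the drawn product carries neither charge. The methyl group stays on N5 and the nitrophenyl group stays on C8. So the open chain N5, C9, N2, N7, C8 has to meet itself end to end. The triazole ring of the product has five atoms. As drawn, from left to right, this step is a ring closure of an N-imidoyl nitrile imine to a 4H-1,2,4-triazole.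

Questions for later me: how high is the barrier to this closure? From which zero is it counted? How far does the number move on the same geometries when the energy method changes? And how far with a continuum around the molecule?

Convention for these notes: here the level is ωB97M-V/def2-TZVP//B3LYP-D3(BJ)/def2-SVP in the gas phase, energies are told in electronic energy and a barrier is measured from the reactant at its lowest located minimum, save where something else is named. The closure faces a 4.3 kcal/mol barrier at ωB97M-V/def2-TZVP//B3LYP-D3(BJ)/def2-SVP in the gas phase, in electronic energy, above the reactant at its lowest located minimum.

Now the zero. This is one molecule, so the count has no separated partners to start from. What other zero is there? The closure also faces a 4.3 kcal/mol barrier at ωB97M-V/def2-TZVP//B3LYP-D3(BJ)/def2-SVP in the gas phase, in electronic energy, above the minimum at the reactant end of the path.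

Next, the method, with the geometries held fixed. Keeping the structures of the saddle point and of the minima on both sides as B3LYP-D3(BJ)/def2-SVP gave them, the barrier in electronic energy above the reactant at its lowest located minimum in the gas phase is 5.4 kcal/mol at B3LYP-D3(BJ)/def2-SVP, 6.6 kcal/mol at M06-2X/def2-TZVP, 5.5 kcal/mol at PBE0-D3(BJ)/def2-TZVP, 5.3 kcal/mol at ωB97X-D/def2-SVP and 4.3 kcal/mol at ωB97M-V/def2-TZVP. Each shift below is taken against the method that made the geometries. Going from B3LYP-D3(BJ)/def2-SVP to M06-2X/def2-TZVP//B3LYP-D3(BJ)/def2-SVP, in electronic energy in the gas phase, raises the barrier, counted from the reactant at its lowest located minimum, by 1.2 kcal/mol. Next, going from B3LYP-D3(BJ)/def2-SVP to PBE0-D3(BJ)/def2-TZVP//B3LYP-D3(BJ)/def2-SVP, in electronic energy in the gas phase, moves the barrier, counted from the reactant at its lowest located minimum, by 0.1 kcal/mol: the two values count as about the same. Likewise, going from B3LYP-D3(BJ)/def2-SVP to ωB97X-D/def2-SVP//B3LYP-D3(BJ)/def2-SVP, in electronic energy in the gas phase, moves the barrier, counted from the reactant at its lowest located minimum, by 0.1 kcal/mol: the two values count as about the same.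

Last, the continuum treatments, four of them, two for each solvent. At B3LYP-D3(BJ)/def2-SVP, in electronic energy, a conductor-like polarizable continuum model of acetonitrile in place of the gas phase moves the barrier, counted from the reactant at its lowest located minimum, by 0.5 kcal/mol: the two values count as about the same. Beside it, at B3LYP-D3(BJ)/def2-SVP, in electronic energy, the SMD (solvation model based on density) continuum model of acetonitrile in place of the gas phase moves the barrier, counted from the reactant at its lowest located minimum, by 0.6 kcal/mol: the two values count as about the same. Then the other solvent: at B3LYP-D3(BJ)/def2-SVP, in electronic energy, a conductor-like polarizable continuum model of toluene in place of the gas phase moves the barrier, counted from the reactant at its lowest located minimum, by 0.3 kcal/mol: the two values count as about the same. Beside that, at B3LYP-D3(BJ)/def2-SVP, in electronic energy, the SMD (solvation model based on density) continuum model of toluene in place of the gas phase moves the barrier, counted from the reactant at its lowest located minimum, by 0.4 kcal/mol: the two values count as about the same.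

Where does the step lead? The closure shows a -54.4 kcal/mol reaction energy at B3LYP-D3(BJ)/def2-SVP in the gas phase, in electronic energy, between the minima at the two ends of the path. The step shows a -62.8 kcal/mol reaction energy at ωB97M-V/def2-TZVP//B3LYP-D3(BJ)/def2-SVP in the gas phase, in electronic energy, between the minima at the two ends of the path.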